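In `C[SiH:6](C)[CH2:2][C:5](C=O)=[O:9]>>C[SiH:6](C)[O:9][C:5](C=O)=[CH2:2]`, Si6-O9 has to form and Si6-C2 has to break. The step drawn here, read from left to right, is a 1,3-shift of a silyl group from carbon to oxygen. On the left, Si6 carries two methyl groups and a hydrogen and is bonded to the methylene carbon C2. C2 is bonded to C5, and C5 carries the carbonyl oxygen O9 beside an aldehyde group. On the right, Si6 is bonded to O9 and C2 is a methylene end. The drawing asks for two further changes: C2-C5 rises to a double bond and C5-O9 drops to a single bond. The aldehyde group is drawn alike on both sides.

The saddle point of this shift and the minima on both sides were optimised at B3LYP-D3(BJ)/def2-SVP in the gas phase. Every other level below is a single point on those structures. As someone planning around a barrier, I want to ask three things. How high is the barrier for carrying the silyl group from carbon to oxygen? What does each of the other levels give for it? And how many kcal/mol separate each of those answers from that of the geometry's own level?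

For the numbers, unless something else is named, an energy here is an electronic energy at B3LYP-D3(BJ)/def2-SVP in the gas phase, and a barrier is counted from the reactant at its lowest located minimum. The geometry's own level gives a barrier in electronic energy above the reactant at its lowest located minimum at B3LYP-D3(BJ)/def2-SVP in the gas phase that comes to 35.6 kcal/mol. The first single point returns a barrier in electronic energy above the reactant at its lowest located minimum at B3LYP/6-31G(d)//B3LYP-D3(BJ)/def2-SVP in the gas phase that comes to 34.3 kcal/mol. Next comes a barrier in electronic energy above the reactant at its lowest located minimum at PBE0-D3(BJ)/def2-SVP//B3LYP-D3(BJ)/def2-SVP in the gas phase that comes to 34.5 kcal/mol. The third single point brings a barrier in electronic energy above the reactant at its lowest located minimum at ωB97X-D/def2-SVP//B3LYP-D3(BJ)/def2-SVP in the gas phase that comes to 37.5 kcal/mol. The last one delivers a barrier in electronic energy above the reactant at its lowest located minimum at M06-2X/6-311+G(d,p)//B3LYP-D3(BJ)/def2-SVP in the gas phase that comes to 36.9 kcal/mol.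

Now the other end of the step, the product against the starting material. The geometry's own level puts this at a reaction energy of -14.5 kcal/mol in electronic energy between the separate, relaxed molecules of the two sides at B3LYP-D3(BJ)/def2-SVP in the gas phase. In the same order as before, the first single point gives a reaction energy of -14.5 kcal/mol in electronic energy between the separate, relaxed molecules of the two sides at B3LYP/6-31G(d)//B3LYP-D3(BJ)/def2-SVP in the gas phase. The second gives a reaction energy of -12.3 kcal/mol in electronic energy between the separate, relaxed molecules of the two sides at PBE0-D3(BJ)/def2-SVP//B3LYP-D3(BJ)/def2-SVP in the gas phase. The third comes out at a reaction energy of -11.0 kcal/mol in electronic energy between the separate, relaxed molecules of the two sides at ωB97X-D/def2-SVP//B3LYP-D3(BJ)/def2-SVP in the gas phase. The fourth stands at a reaction energy of -13.3 kcal/mol in electronic energy between the separate, relaxed molecules of the two sides at M06-2X/6-311+G(d,p)//B3LYP-D3(BJ)/def2-SVP in the gas phase.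

That leaves the third question, taken level by level in the same order. Going from B3LYP-D3(BJ)/def2-SVP to B3LYP/6-31G(d)//B3LYP-D3(BJ)/def2-SVP, in electronic energy in the gas phase, lowers the barrier, counted from the reactant at its lowest located minimum, by 1.3 kcal/mol. Then, going from B3LYP-D3(BJ)/def2-SVP to PBE0-D3(BJ)/def2-SVP//B3LYP-D3(BJ)/def2-SVP, in electronic energy in the gas phase, lowers the barrier, counted from the reactant at its lowest located minimum, by 1.1 kcal/mol. For the third single point, going from B3LYP-D3(BJ)/def2-SVP to ωB97X-D/def2-SVP//B3LYP-D3(BJ)/def2-SVP, in electronic energy in the gas phase, raises the barrier, counted from the reactant at its lowest located minimum, by 1.9 kcal/mol. And for the fourth, going from B3LYP-D3(BJ)/def2-SVP to M06-2X/6-311+G(d,p)//B3LYP-D3(BJ)/def2-SVP, in electronic energy in the gas phase, raises the barrier, counted from the reactant at its lowest located minimum, by 1.3 kcal/mol.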